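Let us start with what the forecaster had on the board: two structures, the list of bonds that change, the level, the medium and the questions. It had no energy, no length and no bond order from the calculation. We write the step out with its labels: `CC[SiH2:5][O:8]/[CH:6]=[CH:4]\[C:3](C)=[O:9]>>CC[SiH2:5][O:9]/[C:3](C)=[CH:4]\[CH:6]=[O:8]`. The step drawn here, read from left to right, is a 1,5-shift of a silyl group between the two oxygens of a silyl enol ether of a 1,3-dicarbonyl compound.

Let us read the drawing slowly. On the left, Si5 carries an ethyl group and two hydrogens and sits on O8. O8 is bonded to C6, C6 is double-bonded to C4, C4 joins C3, and C3 carries a methyl group and the carbonyl oxygen O9. On the right, Si5 sits on O9. So O9-Si5 forms and O8-Si5 breaks. Along the chain, C3-C4 rises to a double bond, C4-C6 drops to a single bond, C6-O8 rises to a double bond and O9-C3 drops to a single bond.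

Now we follow the forecaster's reasoning from those structures. The forecaster reasoned that silicon would tolerate a hypervalent geometry between the two oxygens. The forecaster thought that the cis double bond should hold those oxygens close. The forecaster argued that the barrier would come from the cost of stretching one strong silicon-oxygen bond while the other would be partly made. It expected donation from both oxygens toward silicon to offset that cost.

For the position of the transition state, the forecaster reasoned from the two ends. The forecaster judged that the aldehyde of the product would be the weaker carbonyl beside the methyl ketone of the reactant. It thought that the extra substitution on the product's enol double bond should be a gain. The forecaster concluded that the two ends should be close in energy. It inferred that the transition state would be central. The forecaster expected both partial silicon-oxygen bonds to be stretched beyond a normal single bond. It expected the breaking bond to be slightly longer than the forming one.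

Now we turn to the calculation, and we take our time with the geometry. The saddle point carries a single imaginary frequency of 199i cm-1, and the path runs in one stage. We begin at the reactant end, where the optimised structure has an O8-Si5 distance of 1.72 Å at the reactant end of the path. The opposite end of the path shows an O9-Si5 distance of 1.72 Å at the product end of the path.

Between those two ends sits the saddle point, and we look at the forming bond there. The computed structure has an O9-Si5 distance of 1.92 Å at the transition state. The forecast of 1.92 Å for O9-Si5 is exactly the calculated value and counts as a hit. The bond that breaks stands at an O8-Si5 distance of 1.92 Å. The forecast of 1.98 Å for O8-Si5 is 0.06 Å longer than the calculated value and counts as a hit. Side by side, O9-Si5 at the transition state, 1.92 Å, and O8-Si5, 1.92 Å, are about the same.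

How high is this saddle point? Unless something else is named, an energy here is an electronic energy at ωB97M-V/def2-TZVP on geometries from B3LYP-D3(BJ)/def2-SVP in the gas phase, and a barrier is counted from the minimum at the reactant end of the path. Across the whole step, the computed balance is a 0.9 kcal/mol reaction energy in electronic energy between the minima at the two ends of the path at ωB97M-V/def2-TZVP//B3LYP-D3(BJ)/def2-SVP in the gas phase. The climb from the reactant comes out as a 5.9 kcal/mol barrier in electronic energy above the minimum at the reactant end of the path at ωB97M-V/def2-TZVP//B3LYP-D3(BJ)/def2-SVP in the gas phase. The blind forecast of 22.0 kcal/mol for the barrier in electronic energy above the minimum at the reactant end of the path at ωB97M-V/def2-TZVP//B3LYP-D3(BJ)/def2-SVP in the gas phase lies 16.1 kcal/mol over the calculated value.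

That leaves the look of the transition state, and for that we need the electrons. Bond orders are Wiberg bond orders in the IAO basis and charges are IAO charges, at B3LYP-D3(BJ)/def2-SVP. The two silicon-oxygen bonds appear as O9-Si5 with a bond order of 0.46 at the transition state and O8-Si5 with a bond order of 0.46. The carbon-carbon pair appears as C3-C4 with a bond order of 1.33 and C4-C6 with a bond order of 1.40. The carbon-oxygen pair appears as C6-O8 with a bond order of 1.43 and O9-C3 with a bond order of 1.41.

The charges go on the board in pairs, each atom at both places. For one oxygen we write -0.52 e on O8 at the reactant end of the path beside -0.45 e on O8 at the transition state. For the other oxygen we write -0.45 e on O9 at the reactant end of the path beside -0.46 e on O9 at the transition state. For silicon we write 1.00 e on Si5 at the reactant end of the path beside 0.99 e on Si5 at the transition state.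

Now we ask how far each bond has travelled. O9-Si5 has made 62% of its change in bond order, and O8-Si5 has made 39% of its change in bond order. On average the two forming and breaking bonds stand at 50% of their change in bond order. The motion across the barrier gives a second view of the same pair of bonds: O9-Si5 makes up 49% of the stretching of the two forming and breaking bonds in the imaginary mode, and O8-Si5 makes up 51% of the stretching of the two forming and breaking bonds in the imaginary mode. The blind forecast that the transition state would be central holds: this is a central transition state.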